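`C[C@]1(C=O)C[C@H:5]2[CH:9]=[CH:6][C@@H:2]1[C:7](=O)[O:8]2`

A: Look at the bridgeheads. C2 carries the carbonyl carbon C7 and stands next to a quaternary carbon bearing a methyl group and a formyl group. C5 carries the oxygen O8 and stands next to a methylene group.

B: And what links the two bridgeheads?

A: One bridge is C6 and C9, joined by a double bond. The other is C7 and O8, with C7 keeping its carbonyl oxygen. The step as drawn is `C[C@]1(C=O)C[C@H:5]2[CH:9]=[CH:6][C@@H:2]1[C:7](=O)[O:8]2>>O=[C:7]=[O:8].C[C@]1(C=O)C[CH:5]=[CH:9][CH:6]=[CH:2]1`. As drawn, from left to right, this step is a retro-Diels-Alder loss of carbon dioxide from the bicyclic adduct of a 2-pyrone and an alkene.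

B: Which bonds change?

A: C2-C7 and C5-O8 break. C6-C9 drops to a single bond, while C2-C6 and C9-C5 each rise to a double bond, and O8-C7 rises to a double bond. A six-membered diene ring stays behind.

B: What barrier should one expect from that?

A: The forecaster reasoned that the cost would lie in stretching two sigma bonds at once while conjugation developed only partway. It judged that opening the rigid bicycle would help. It expected only a mild push from the methyl and formyl groups.

B: And the energy of the whole step?

A: The forecaster argued that a new carbon-oxygen pi bond and a conjugated diene would replace two sigma bonds. It expected the step to run downhill in electronic energy.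

B: Then let us have the numbers.

A: For these, unless something else is named, an energy here is an electronic energy at ωB97M-V/def2-TZVP on geometries from B3LYP-D3(BJ)/def2-SVP in the gas phase and a barrier is counted from the reactant at its lowest located minimum. The calculation gives a barrier that comes to 37.3 kcal/mol in electronic energy above the reactant at its lowest located minimum at ωB97M-V/def2-TZVP//B3LYP-D3(BJ)/def2-SVP in the gas phase. The blind forecast of 33.0 kcal/mol for the barrier in electronic energy above the reactant at its lowest located minimum at ωB97M-V/def2-TZVP//B3LYP-D3(BJ)/def2-SVP in the gas phase proved 4.3 kcal/mol too low.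

B: Now add the vibrations, one term at a time.

A: Zero-point energy leaves a barrier that comes to 34.7 kcal/mol in electronic energy with zero-point energy above the reactant at its lowest located minimum at ωB97M-V/def2-TZVP//B3LYP-D3(BJ)/def2-SVP in the gas phase. The next kind of energy brings a barrier that comes to 35.1 kcal/mol in enthalpy above the reactant at its lowest located minimum at ωB97M-V/def2-TZVP//B3LYP-D3(BJ)/def2-SVP in the gas phase. Then comes a barrier that comes to 34.3 kcal/mol in free energy (harmonic, 1 atm) above the reactant at its lowest located minimum at ωB97M-V/def2-TZVP//B3LYP-D3(BJ)/def2-SVP in the gas phase.

B: And with the soft modes treated separately?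

A: That version has a barrier that comes to 34.4 kcal/mol in free energy (low modes after Grimme, 1 atm) above the reactant at its lowest located minimum at ωB97M-V/def2-TZVP//B3LYP-D3(BJ)/def2-SVP in the gas phase.

B: What about the standard state?

A: For dissolved species, the standard state of a free energy is a concentration of unit molarity. On that footing the harmonic treatment has a barrier that comes to 34.3 kcal/mol in free energy (harmonic, 1 M) above the reactant at its lowest located minimum at ωB97M-V/def2-TZVP//B3LYP-D3(BJ)/def2-SVP in the gas phase. The Grimme treatment has a barrier that comes to 34.4 kcal/mol in free energy (low modes after Grimme, 1 M) above the reactant at its lowest located minimum at ωB97M-V/def2-TZVP//B3LYP-D3(BJ)/def2-SVP in the gas phase.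

B: Where does the step lead?

A: The path ends with a -5.0 kcal/mol reaction energy in electronic energy between the minima at the two ends of the path at ωB97M-V/def2-TZVP//B3LYP-D3(BJ)/def2-SVP in the gas phase. The geometry level has a -8.1 kcal/mol reaction energy in electronic energy between the minima at the two ends of the path at B3LYP-D3(BJ)/def2-SVP in the gas phase. The separated products show a -1.6 kcal/mol reaction energy in electronic energy between the separate, relaxed molecules of the two sides at ωB97M-V/def2-TZVP//B3LYP-D3(BJ)/def2-SVP in the gas phase. The blind forecast of -14.0 kcal/mol for the reaction energy in electronic energy between the separate, relaxed molecules of the two sides at ωB97M-V/def2-TZVP//B3LYP-D3(BJ)/def2-SVP in the gas phase proved 12.4 kcal/mol too low.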